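`[BH3-:6][NH3+:5].C/[N:2]=[CH:7]/c1ccco1`

H5-N5 and B6-H6 are the two bonds that break; H5-N2 and H6-C7 are the two that form. In `[BH3-:6][NH3+:5]`, the hydrogen H5 is bonded to N5 and the hydrogen H6 to B6. In `C/[N:2]=[CH:7]/c1ccco1`, N2 and C7 are joined by a double bond, with a methyl group on N2 and the five-membered furan ring on C7. C7-N2 drops to a single bond. The products are `C[NH:2][CH2:7]c1ccco1`, with the former H5 on N2 and the former H6 on C7, and `BN`.

As drawn, from left to right, this step is a transfer of two hydrogens from an amine borane to an imine.

This discussion concerns one saddle point and what can be stated about it. The saddle point and the minima on both sides were optimised at B3LYP-D3(BJ)/def2-SVP, and each remaining level discussed here is a single point on those geometries. Three questions are open. How high does the saddle point stand above the two reactants? What energy separates the two sides of the step? And how far does each number differ from one level to the next?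

The level is B3LYP-D3(BJ)/def2-SVP in the gas phase and the energies are given in electronic energy, unless something else is named; a barrier is counted from the separated molecules. For the first question, the calculation finds a barrier in electronic energy above the separated molecules at B3LYP-D3(BJ)/def2-SVP in the gas phase that comes to 6.7 kcal/mol. For the overall step, the same geometries yield a reaction energy in electronic energy between the separate, relaxed molecules of the two sides at B3LYP-D3(BJ)/def2-SVP in the gas phase that comes to -24.0 kcal/mol.

The other levels can now be taken one functional after another. What does the first of these single points make of the saddle point? It assigns the step a barrier in electronic energy above the separated molecules at PBE0-D3(BJ)/def2-TZVP//B3LYP-D3(BJ)/def2-SVP in the gas phase that comes to 8.0 kcal/mol. Between the two sides it places a reaction energy in electronic energy between the separate, relaxed molecules of the two sides at PBE0-D3(BJ)/def2-TZVP//B3LYP-D3(BJ)/def2-SVP in the gas phase that comes to -24.6 kcal/mol. Going from B3LYP-D3(BJ)/def2-SVP to PBE0-D3(BJ)/def2-TZVP//B3LYP-D3(BJ)/def2-SVP, in electronic energy in the gas phase, raises the barrier, counted from the separated molecules, by 1.3 kcal/mol.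

The next two levels, M06-2X/6-31G(d) and M06-2X/def2-TZVP, share one functional and differ in the basis set, which allows a separate question: what do the numbers become when only the basis set changes? The first of the pair assigns a barrier in electronic energy above the separated molecules at M06-2X/6-31G(d)//B3LYP-D3(BJ)/def2-SVP in the gas phase that comes to 11.4 kcal/mol. For the overall step it returns a reaction energy in electronic energy between the separate, relaxed molecules of the two sides at M06-2X/6-31G(d)//B3LYP-D3(BJ)/def2-SVP in the gas phase that comes to -25.2 kcal/mol. Going from B3LYP-D3(BJ)/def2-SVP to M06-2X/6-31G(d)//B3LYP-D3(BJ)/def2-SVP, in electronic energy in the gas phase, raises the barrier, counted from the separated molecules, by 4.8 kcal/mol. The second of the pair arrives at a barrier in electronic energy above the separated molecules at M06-2X/def2-TZVP//B3LYP-D3(BJ)/def2-SVP in the gas phase that comes to 12.4 kcal/mol. Its entry for the overall step is a reaction energy in electronic energy between the separate, relaxed molecules of the two sides at M06-2X/def2-TZVP//B3LYP-D3(BJ)/def2-SVP in the gas phase that comes to -27.4 kcal/mol. Going from B3LYP-D3(BJ)/def2-SVP to M06-2X/def2-TZVP//B3LYP-D3(BJ)/def2-SVP, in electronic energy in the gas phase, raises the barrier, counted from the separated molecules, by 5.7 kcal/mol.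

One functional remains. What does this last single point assign to the same saddle point and the same two sides? The calculation arrives at a barrier in electronic energy above the separated molecules at ωB97M-V/def2-TZVP//B3LYP-D3(BJ)/def2-SVP in the gas phase that comes to 13.8 kcal/mol. For the overall step it returns a reaction energy in electronic energy between the separate, relaxed molecules of the two sides at ωB97M-V/def2-TZVP//B3LYP-D3(BJ)/def2-SVP in the gas phase that comes to -26.6 kcal/mol. Going from B3LYP-D3(BJ)/def2-SVP to ωB97M-V/def2-TZVP//B3LYP-D3(BJ)/def2-SVP, in electronic energy in the gas phase, raises the barrier, counted from the separated molecules, by 7.1 kcal/mol.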